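`[CH2:6]=[CH:7][CH:1]=[CH2:9].O=C/[CH:5]=[CH:2]/C(F)(F)F`

Student: How far does the barrier of this cycloaddition depend on the level at which it is evaluated?

Tutor: Begin with the bonds, and leave the energies until the structures have been read. Two new bonds are needed: C6-C5 forms and C9-C2 forms. The partners are the diene `[CH2:6]=[CH:7][CH:1]=[CH2:9]` and the alkene `O=C/[CH:5]=[CH:2]/C(F)(F)F`. C6 and C9 are the two methylene ends of the diene. C5 carries the aldehyde group and C2 carries the trifluoromethyl group. In the diene, C6-C7 drops to a single bond and C1-C9 drops to a single bond, while C7-C1 rises to a double bond. In the alkene, C5-C2 drops to a single bond. The outcome is the cyclohexene `O=C[C@H:5]1[CH2:6][CH:7]=[CH:1][CH2:9][C@@H:2]1C(F)(F)F`.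

At the saddle point the reacting atoms form a ring of six atoms. The diene there is s-cis and the approach is exo. This saddle point and the minima on both sides were optimised at B3LYP-D3(BJ)/def2-SVP in the gas phase. Every other level is a single point on those geometries.

Now the questions can be put. How high is the climb at the geometry's own level? What do the other levels give on the same geometries? A convention has to be fixed beforehand: unless something else is named, an energy here is an electronic energy at B3LYP-D3(BJ)/def2-SVP in the gas phase, and a barrier is counted from the separated molecules.

For the geometry's own level the calculation finds a barrier in electronic energy above the separated molecules at B3LYP-D3(BJ)/def2-SVP in the gas phase that comes to 6.5 kcal/mol. The product side comes with a reaction energy of -49.6 kcal/mol in electronic energy between the separate, relaxed molecules of the two sides at B3LYP-D3(BJ)/def2-SVP in the gas phase.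

Take next the level that keeps the name of the functional and changes the basis set. Here the result is a barrier in electronic energy above the separated molecules at B3LYP-D3(BJ)/def2-TZVP//B3LYP-D3(BJ)/def2-SVP in the gas phase that comes to 11.6 kcal/mol. As for the shift, set against B3LYP-D3(BJ)/def2-SVP, B3LYP-D3(BJ)/def2-TZVP//B3LYP-D3(BJ)/def2-SVP raises the barrier, counted from the separated molecules, by 5.1 kcal/mol, both in electronic energy in the gas phase. The reaction itself has a reaction energy of -39.7 kcal/mol in electronic energy between the separate, relaxed molecules of the two sides at B3LYP-D3(BJ)/def2-TZVP//B3LYP-D3(BJ)/def2-SVP in the gas phase.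

Then come the two levels that share another functional name. With the one basis set the computed value is a barrier in electronic energy above the separated molecules at ωB97X-D/6-311+G(d,p)//B3LYP-D3(BJ)/def2-SVP in the gas phase that comes to 13.3 kcal/mol. In terms of the shift, set against B3LYP-D3(BJ)/def2-SVP, ωB97X-D/6-311+G(d,p)//B3LYP-D3(BJ)/def2-SVP raises the barrier, counted from the separated molecules, by 6.8 kcal/mol, both in electronic energy in the gas phase. With the other basis set there is a barrier in electronic energy above the separated molecules at ωB97X-D/def2-TZVP//B3LYP-D3(BJ)/def2-SVP in the gas phase that comes to 15.2 kcal/mol. Set against B3LYP-D3(BJ)/def2-SVP, ωB97X-D/def2-TZVP//B3LYP-D3(BJ)/def2-SVP raises the barrier, counted from the separated molecules, by 8.7 kcal/mol, both in electronic energy in the gas phase.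

One level remains. It gives a barrier in electronic energy above the separated molecules at ωB97M-V/def2-TZVP//B3LYP-D3(BJ)/def2-SVP in the gas phase that comes to 14.1 kcal/mol. For its shift, set against B3LYP-D3(BJ)/def2-SVP, ωB97M-V/def2-TZVP//B3LYP-D3(BJ)/def2-SVP raises the barrier, counted from the separated molecules, by 7.6 kcal/mol, both in electronic energy in the gas phase. Outside that comparison, ωB97M-V/def2-TZVP, which benchmarks usually find more accurate, gives this step a reaction energy of -49.8 kcal/mol on the same geometries.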